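What has to be made and broken in `CC[N:3]=[N+:1]=[N-:4].c1cc([C:9]#[CH:7])ccn1>>CC[n:3]1[n:1][n:4][c:9](-c2ccncc2)[cH:7]1`: just N3-C7 and N4-C9?

The step drawn here, read from left to right, is a 1,3-dipolar cycloaddition of an azide to an alkyne.

Two bonds form, N3-C7 and N4-C9, and none breaks. The molecule on the left is ethyl azide: its ethyl group stands on N3, N1 is the central nitrogen with the formal positive charge, and N4 is the end nitrogen with the formal negative charge. The other molecule is a pyridine with an ethynyl group para to the ring nitrogen. In that group C7 is the end carbon and carries a hydrogen, while C9 is the inner carbon, bonded to the pyridine ring. N3-N1 and N1-N4 are drawn double in the azide, and C7-C9 is drawn triple in the alkyne. The product is a five-membered ring of N3, N1, N4, C9 and C7, and those drawn multiple bonds are ring bonds there. The product carries no formal charge.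

All barriers rest on electronic energies from B3LYP-D3(BJ)/def2-SVP; barriers are heights above the separated molecules; nothing was optimised in a solvent model: the gas-phase geometries are kept, and the energy in such a model is computed on them as they are.

For this step a barrier of 13.9 kcal/mol in the gas phase stands beside one of 14.5 kcal/mol in a conductor-like polarizable continuum model of toluene: the change of medium shifts the barrier by +0.6 kcal/mol.

Taking the 486 counted steps of the class together, this change of medium moves the barrier by +1.1 kcal/mol in the median; +0.6 kcal/mol to +1.7 kcal/mol covers eight of ten steps; this step belongs to those counted and lies at the lower edge of that span.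

As for a further step of this class, the barrier in the conductor-like model of toluene is estimated as the one in the gas phase plus 1.1 kcal/mol; the margin that goes with the estimate is 0.6 kcal/mol, the span's greatest distance from the median; no error of a continuum model is in that margin, only the spread of the shift; the margin of this class is larger than half of its median shift (0.6 kcal/mol against 1.1 kcal/mol): in eight of ten counted steps the barrier shifts the same way, by +0.6 kcal/mol at one end and +1.7 kcal/mol at the other.

Carried out on this step, the rule gives 13.9 kcal/mol plus 1.1 kcal/mol, that is 15.0 kcal/mol, beside 14.5 kcal/mol computed in the conductor-like model of toluene; the gap, 0.5 kcal/mol, lies inside the margin; with nothing added the gap would be 0.6 kcal/mol.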